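`N#[C:5]/[C:6](O)=[CH:9]\[OH:2]`

Student: What does the barrier of this step come to in two kinds of calculation, and what do I allow for on a next step of its sort?

Tutor: In the drawing, C6 bears a cyano group, attached through C5, and a hydroxyl group, and its neighbour C9 bears one hydrogen and the hydroxyl group of O2: `N#[C:5]/[C:6](O)=[CH:9]\[OH:2]>>O[C:6]#[CH:9].N#[C:5][OH:2]`. Sorted by what happens to the bonds, this step stands with steps that start from one molecule, from a public data set, recomputed alike, in which likewise a carbon-oxygen bond forms, a carbon-carbon bond breaks, a carbon-oxygen bond breaks and a carbon-carbon double bond becomes a triple bond. Membership goes by the changing bonds and by which of them share an atom, not by what else the molecule bears; the largest member has 10 non-hydrogen atoms.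

The reactant is a single molecule, an enediol with a cyano group on its double bond, and the drawing places C5 and O2 on the same side of that bond. In the step, O2-C5 forms, joining the oxygen of one hydroxyl group to the nitrile carbon. C6-C5 breaks, which detaches the cyano group from the carbon chain, and C9-O2 breaks, which takes that oxygen off C9. C6-C9 rises to a triple bond. At the saddle point the reacting atoms O2, C5, C6 and C9 form a ring of four atoms. Two molecules leave the step: `[CH:9]#[C:6]O`, ethynol, in which the new triple bond joins C6, now bearing its hydroxyl group alone, to C9, now bearing its hydrogen alone; and `N#[C:5][OH:2]`, cyanic acid, in which C5 now bears O2 and the nitrile nitrogen.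

On geometries from B3LYP-D3(BJ)/def2-SVP throughout: electronic energies in the gas phase, with barriers from the minimum at the reactant end of the path. This step's barrier is 87.9 kcal/mol at B3LYP-D3(BJ)/def2-SVP and 92.0 kcal/mol at ωB97M-V/def2-TZVP: it moves by +4.1 kcal/mol. The class's own record, 87 steps computed alike: a median move of +0.3 kcal/mol, eight of ten from -4.0 kcal/mol to +4.1 kcal/mol: this step lies at the upper edge of that span. In the median the class hardly moves, by +0.3 kcal/mol: what matters is the allowance; the barrier at ωB97M-V/def2-TZVP of a next step computed alike is estimated by its barrier at B3LYP-D3(BJ)/def2-SVP with the class's median added, give or take 4.3 kcal/mol: in the class itself that held for eight of ten or more of the steps. For this step the sum of 87.9 kcal/mol and the median is 88.2 kcal/mol; the barrier at ωB97M-V/def2-TZVP is 92.0 kcal/mol, 3.8 kcal/mol away, within the allowance; without the median the distance is 4.1 kcal/mol. This step is itself among the 87 steps counted.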